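`Br[c:3]1nc[cH:4][n:9][n:5]1.C[Si](C)(C)OC[C:7]#[CH:2]`

C3-C7 and C4-C2 have to be made and C3-N5 and N9-C4 have to be broken in this reaction: `Br[c:3]1nc[cH:4][n:9][n:5]1.C[Si](C)(C)OC[C:7]#[CH:2]>>C[Si](C)(C)OC[c:7]1[c:3](Br)nc[cH:4][cH:2]1.[N:9]#[N:5]`.

The step drawn here, read from left to right, is a Diels-Alder reaction of a triazine or pyridazine with an alkyne in which dinitrogen leaves in the same kinetic step. From the saddle point the path followed at this level leads down to the aromatic ring and dinitrogen and passes the bicyclic adduct's geometry without stopping at a minimum.

What is the ring on the left? It is a bromotriazine, a six-membered ring of three nitrogens and three carbons with one bromine substituent. N5 and N9 are ring neighbours. C3 is bonded to N5 and C4 to N9. C3 carries the bromine and is also bonded to the unlabelled ring nitrogen, while C4 carries a hydrogen and is also bonded to the unlabelled ring carbon.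

What is its partner? It is the trimethylsilyl ether of propargyl alcohol, a terminal alkyne. C7 and C2 are the two alkyne carbons, joined by a triple bond. C2 carries a hydrogen. C7 carries a methylene group, and the oxygen on that methylene bears the trimethylsilyl group.

Which alkyne carbon meets which ring carbon? C7, the carbon with the methylene group, is bonded in the product to C3, the carbon with the bromine. C2, the carbon with the hydrogen, is bonded to C4, which also has a hydrogen.

What stands on the right? One product is a substituted pyridine, a six-membered ring of one nitrogen and five carbons. Its ring runs from C7 to C3, on to the unlabelled nitrogen and the unlabelled carbon, then to C4 and C2, and closes on C7. The other product is dinitrogen, made of N9 and N5 with a triple bond between them.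

One set of geometries, optimised at B3LYP-D3(BJ)/def2-SVP, serves both levels; a reaction energy is the difference between the separate, relaxed molecules of the two sides; the energies are electronic, in the gas phase. This step's reaction energy is -107.6 kcal/mol at B3LYP-D3(BJ)/def2-SVP and -108.0 kcal/mol at ωB97M-V/def2-TZVP: a shift of -0.4 kcal/mol. Over 296 counted steps of this class, the same change of level shifts the reaction energy by -1.8 kcal/mol in the median, by -2.9 kcal/mol to -1.0 kcal/mol in eight of ten; this step is not among those counted; it lies over that span. For a further step in this class, its reaction energy at B3LYP-D3(BJ)/def2-SVP less 1.8 kcal/mol stands for the one at ωB97M-V/def2-TZVP, allowing 1.1 kcal/mol, that span's farthest reach from its median; that margin is on the change of level alone; 1.1 kcal/mol of margin on a median of 1.8 kcal/mol is more than half: what carries to a further step is the direction of the shift more than its size. On this step: -107.6 kcal/mol less 1.8 kcal/mol gives -109.4 kcal/mol; the calculation at ωB97M-V/def2-TZVP has -108.0 kcal/mol; the difference, 1.4 kcal/mol, is outside the margin; if the 1.8 kcal/mol is left out, the gap comes to 0.4 kcal/mol, which is less: this step fares better without the rule.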